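Two molecules start both paths: the diazo compound `CN(C)C(=O)[CH:5]=[N+:1]=[N-:3]` and the alkyne `CCOC[C:7]#[CH:8]`. In the diazo compound, C5 carries a hydrogen and the dimethylamide group, N1 is the central nitrogen with the positive formal charge, and N3 is the end nitrogen with the negative one. In the alkyne, C7 carries the ethoxymethyl chain and C8 carries a hydrogen. C5 and N3 are the two ends that bond to the alkyne, and each alkyne carbon can take either end. What differs between the paths is the pairing.

One way puts the substituted carbon C7 on carbon: `CN(C)C(=O)[CH:5]=[N+:1]=[N-:3].CCOC[C:7]#[CH:8]>>CCOC[C:7]1=[CH:8][N:3]=[N:1][C@H:5]1C(=O)N(C)C`. Here C5-C7 forms and N3-C8 forms. The product `CCOC[C:7]1=[CH:8][N:3]=[N:1][C@H:5]1C(=O)N(C)C` has a ring of five atoms, and reading round it gives C5, N1, N3, C8, C7.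

The other way puts the substituted carbon C7 on nitrogen: `CN(C)C(=O)[CH:5]=[N+:1]=[N-:3].CCOC[C:7]#[CH:8]>>CCOC[C:7]1=[CH:8][C@@H:5](C(=O)N(C)C)[N:1]=[N:3]1`. Here C5-C8 forms and N3-C7 forms. The product `CCOC[C:7]1=[CH:8][C@@H:5](C(=O)N(C)C)[N:1]=[N:3]1` also has a ring of five atoms, this time read round as C5, N1, N3, C7, C8.

Elsewhere the drawings change alike. On each way C5-N1 drops to a single bond, and the triple bond between C7 and C8 becomes the double bond of the ring. In each product C5 keeps its hydrogen and the dimethylamide group, and the ethoxymethyl chain stays on C7.

That leaves three open questions. How long are the new bonds at each saddle point? How high is each barrier? Do the two barriers stand far enough apart to name one path over the other?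

The terms come in here: bond orders are Wiberg bond orders in the IAO basis and charges are IAO charges, at B3LYP-D3(BJ)/def2-SVP. At each saddle point the reacting atoms form a ring of five atoms, and the transition state is s-trans, the non-reacting carbonyl group on C5 having its oxygen on the side of its bond to C5 away from the double bond C5-N1.

Take the pairing of C5 with C7 now. The optimised saddle point has 2.24 Å for C5-C7 and 2.25 Å for N3-C8 at the transition state of the substituted carbon at carbon path.

The pairing of C5 with C8 comes next. Its saddle point has 2.19 Å for C5-C8 and 2.35 Å for N3-C7 at the transition state of the substituted carbon at nitrogen path.

Where do these two structures stand on their paths? The transition state is early in both paths.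

What of the charges at the reacting atoms? On the diazo side, the two paths are about the same in the charge on C5 and the charge on N3, all at the transition state. The alkyne carbons remain to be read, each in its own pairing. The calculation has C7 with a charge of -0.05 e at the transition state of the substituted carbon at carbon path and C8 with a charge of -0.25 e. The rival saddle point has C8 with a charge of -0.24 e at the transition state of the substituted carbon at nitrogen path and C7 with a charge of -0.08 e.

Now the heights of the two saddle points. What follows is electronic energy at ωB97M-V/def2-TZVP on geometries from B3LYP-D3(BJ)/def2-SVP in the gas phase, with each barrier counted from the separated molecules, wherever nothing else is named. Set side by side, the barrier in electronic energy above the separated molecules at ωB97M-V/def2-TZVP//B3LYP-D3(BJ)/def2-SVP in the gas phase on the substituted carbon at carbon path, 19.0 kcal/mol, and that on the substituted carbon at nitrogen path, 20.0 kcal/mol, are about the same.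

What does the gap come to? In the calculation, the barrier in electronic energy above the separated molecules at ωB97M-V/def2-TZVP//B3LYP-D3(BJ)/def2-SVP in the gas phase of the substituted carbon at nitrogen path and that of the substituted carbon at carbon path lie 1.0 kcal/mol apart, which counts as about the same.

That settles the question of a verdict: the substituted carbon at carbon path and the substituted carbon at nitrogen path lie too close to name a winner.

And the two rings at the end of the paths? The reaction energy in electronic energy between the separate, relaxed molecules of the two sides at ωB97M-V/def2-TZVP//B3LYP-D3(BJ)/def2-SVP in the gas phase on the substituted carbon at carbon path, -52.5 kcal/mol, and that on the substituted carbon at nitrogen path, -52.0 kcal/mol, are about the same.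

One question is left: how do the two barriers stand when the energies come from the method that produced the geometries? The barrier in electronic energy above the separated molecules at B3LYP-D3(BJ)/def2-SVP in the gas phase on the substituted carbon at carbon path, 12.6 kcal/mol, is lower than that on the substituted carbon at nitrogen path, 15.0 kcal/mol.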